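Let us put the step on the board and read it slowly: `[CH:2]#[N+:7][NH-:6].COC(OC)[C:1]1=[CH:5]CCC1>>COC(OC)[C@@:1]12CCC[C@@H:5]1[CH:2]=[N:7][NH:6]2`. We take the small partner from left to right. C2 carries one hydrogen and is drawn with a triple bond to N7. N7 carries the formal positive charge and has no hydrogen. N6 sits next to N7, carries one hydrogen and bears the formal negative charge. Now the ring partner. It is a five-membered carbocycle with one double bond, C1-C5. C5 carries one hydrogen. C1 carries no hydrogen, and its substituent is a carbon with two methoxy groups and one hydrogen of its own.

As drawn, from left to right, this step is a 1,3-dipolar cycloaddition of a nitrile imine to an alkene.

Two bonds form, C2-C5 and N6-C1. Each of them joins an end of the small partner to an end of the double bond: C2 goes to the hydrogen-bearing C5, and N6 goes to C1, the carbon with the methoxy-bearing substituent. We read the rest off the right-hand side. C1-C5 drops to a single bond. C2-N7 is drawn double there. Neither N7 nor N6 carries a formal charge on that side, and N6 keeps its hydrogen. C1 has four neighbours and no hydrogen. The new ring runs through C1, C5, C2, N7 and N6, and it shares C1-C5 with the carbocycle.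

We need two conventions for the numbers. What follows is electronic energy at B3LYP-D3(BJ)/def2-SVP in the gas phase, with each barrier counted from the complex of the two partners, wherever nothing else is named. Charges are IAO charges and bond orders are Wiberg bond orders in the IAO basis.

Where does the transition state lie? The transition state lies at 30% of the stretch of the path in which the bonds change. We look at C2 and C5, and at N6 and C1, at that place on the path: in the calculation, the point at 30% of the stretch of the path in which the bonds change has an electronic energy at B3LYP-D3(BJ)/def2-SVP in the gas phase of 12.6 kcal/mol above the complex of the two partners, with 2.30 Å for C2-C5 (bond order 0.26), 2.45 Å for N6-C1 (0.19).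

How high is the climb to that saddle point? The calculation gives a barrier that comes to 12.6 kcal/mol in electronic energy above the complex of the two partners at B3LYP-D3(BJ)/def2-SVP in the gas phase. Right beside it we set a barrier that comes to 13.5 kcal/mol in electronic energy above the complex of the two partners at ωB97M-V/def2-TZVP//B3LYP-D3(BJ)/def2-SVP in the gas phase.

How far have the bond changes come at the transition state? Judged by how far the bond changes have come at the transition state, 23% on average (under 40% early, over 60% late), the transition state is early; the per cent of the stretch says where it lies on the way, which is another measure. The path runs in one stage.

Along the path we keep our eyes on C2-C5 and N6-C1, and the point at 99% of the stretch of the path in which the bonds change has an electronic energy at B3LYP-D3(BJ)/def2-SVP in the gas phase of 43.7 kcal/mol below the complex of the two partners, with 1.54 Å for C2-C5 (bond order 0.98), 1.69 Å for N6-C1 (0.87). From the point at 99% of that stretch the energy has 10.4 kcal/mol yet to fall to the minimum at the product end of the path. The calculation assigns the step a -54.1 kcal/mol reaction energy in electronic energy between the minima at the two ends of the path at B3LYP-D3(BJ)/def2-SVP in the gas phase.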